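`CN(C)C(=O)C1CC[C:4](=[O+:7][O-:1])CC1`

The reactant is a six-membered carbon ring with a dimethylamide group on one of its carbons: the amide carbonyl carbon hangs on the ring, and the nitrogen carries two methyl groups. Four methylene groups fill out the ring. C4 stands across the ring from the carbon with the amide, with a methylene group on either side of it. It bears no hydrogen and has a double bond to O7. O7 carries a formal positive charge and is joined to O1, the terminal oxygen, which carries a formal negative charge. The reaction as drawn is `CN(C)C(=O)C1CC[C:4](=[O+:7][O-:1])CC1>>CN(C)C(=O)C1CC[C:4]2(CC1)[O:7][O:1]2`.

As drawn, from left to right, this step is a closure of a carbonyl oxide to a dioxirane.

The right-hand structure holds a three-membered ring of one carbon and two oxygens. The carbon of that small ring also belongs to the carbocycle, and the formal charges are gone. C4-O1 forms, and C4-O7 drops to a single bond. C4 has both oxygens as neighbours on the right. The two oxygens stay joined to each other on both sides. The dimethylamide group stands on the same ring carbon on both sides.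

In what follows, the level is B3LYP-D3(BJ)/def2-SVP in the gas phase, the energies are given in electronic energy and a barrier is counted from the minimum at the reactant end of the path, unless something else is named. For the bonds, bond orders are Wiberg bond orders in the IAO basis.

Where does the transition state lie on the stretch in which the bonds change? The transition state lies at 0% of the stretch of the path in which the bonds change.

How high does that transition state stand? The calculation finds a barrier that comes to 22.4 kcal/mol above the minimum at the reactant end of the path, in electronic energy at B3LYP-D3(BJ)/def2-SVP in the gas phase. Beside it stands a barrier that comes to 20.5 kcal/mol above the minimum at the reactant end of the path, in electronic energy at ωB97M-V/def2-TZVP//B3LYP-D3(BJ)/def2-SVP in the gas phase.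

How far has the forming bond C4-O1 come at the transition state? At the transition state the forming bond stands at 5% of its change in bond order; under 40% counts as early and over 60% as late, so it is early; the per cent of the stretch measures something else, the place on the way.

The path runs in one stage. The bond to read along the path is C4-O1. The point at 24% of the stretch of the path in which the bonds change has an electronic energy at B3LYP-D3(BJ)/def2-SVP in the gas phase of 20.0 kcal/mol above the minimum at the reactant end of the path, with 1.92 Å for C4-O1 (bond order 0.49).

How far along the stretch has C4-O1 made half of its change? C4-O1 has made half of its change by 40% of the stretch of the path in which the bonds change.

Next, C4-O1 once more. The point at 93% of the stretch of the path in which the bonds change has an electronic energy at B3LYP-D3(BJ)/def2-SVP in the gas phase of 6.6 kcal/mol below the minimum at the reactant end of the path, with 1.49 Å for C4-O1 (bond order 0.87). From the point at 93% of that stretch the energy has 11.1 kcal/mol yet to fall to the minimum at the product end of the path. The calculation gives the step a reaction energy that comes to -17.7 kcal/mol between the minima at the two ends of the path, in electronic energy at B3LYP-D3(BJ)/def2-SVP in the gas phase.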